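Which bonds change between the named atoms of this step, and how high is its barrier? The groups on and next to the reacting atoms can be read off the reaction as drawn, `c1coc([C:1]2=[CH:2][CH2:5]O[CH2:9]2)c1>>c1coc(-[c:1]2[cH:2][cH:5]o[cH:9]2)c1.[H][H]`. As drawn, from left to right, this step is a loss of dihydrogen from a five-membered ring (a 1,4-elimination across the ring).

The reactant, `[CH:2]1=[C:1](c2ccco2)[CH2:9]O[CH2:5]1`, is a dihydrofuran ring that carries a furyl group. The five atoms of that ring are C1, C2, C5, C9 and the ring oxygen. The furyl group stands on C1 and is joined to it through a ring carbon next to the furyl oxygen. The ring double bond runs between C1 and C2, and C2 bears one hydrogen. C5 and C9 are the two methylene carbons of the ring, and the ring oxygen is bonded to both of them. C5 is also bonded to C2, and C9 to C1. The furyl-bearing carbon is therefore the neighbour of C9, while the carbon with one hydrogen is the neighbour of C5. Apart from hydrogen, C5 and C9 carry no substituent. Each bears two hydrogens, and one of each pair reacts: H5 on C5 and H9 on C9.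

Two bonds break, H9-C9 and C5-H5. The two hydrogens are joined by a new bond, H9-H5, and leave as dihydrogen, `[H][H]`. Within the ring, C9-C1 rises to a double bond, C2-C5 rises to a double bond, and C1-C2 drops to a single bond. The furyl group carries no labelled atom and stays as drawn. The product, `c1coc(-[c:1]2[cH:2][cH:5]o[cH:9]2)c1`, has a new furan ring in place of the dihydrofuran ring, and C5 and C9 now bear one hydrogen each.

On geometries from B3LYP-D3(BJ)/def2-SVP throughout: electronic energies in the gas phase, with barriers from the reactant at its lowest located minimum. -1.1 kcal/mol: by so much this step's barrier moves from B3LYP/def2-SVP, 53.3 kcal/mol, to B3LYP-D3(BJ)/def2-SVP, 52.2 kcal/mol. That move has a median of -1.5 kcal/mol in its class (149 steps computed alike) and runs from -2.1 kcal/mol to -0.9 kcal/mol in eight of ten: this step lies inside that span. What to allow for on a next step of this class computed alike: 0.6 kcal/mol around the barrier at B3LYP/def2-SVP with the class's median added, as in eight of ten or more of these steps. For this step the sum is 51.8 kcal/mol and the barrier at B3LYP-D3(BJ)/def2-SVP 52.2 kcal/mol: 0.4 kcal/mol apart, within the allowance.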